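`O=[N+]([O-])c1ccc([C:4]#[N+:7][CH2-:8])cc1.FC(F)[C:9]#[CH:1]`

What happens to this ring closure when the hydrogen on C4 is replaced by a 4-nitrophenyl group?

Start with the drawing: `O=[N+]([O-])c1ccc([C:4]#[N+:7][CH2-:8])cc1.FC(F)[C:9]#[CH:1]>>O=[N+]([O-])c1ccc([C:4]2=[N:7][CH2:8][CH:1]=[C:9]2C(F)F)cc1`. C4 carries the 4-nitrophenyl group, C9 of the alkyne carries the difluoromethyl group, and C1 and C8 carry hydrogens. The second member swaps the first molecule for `[CH:4]#[N+:7][CH2-:8]`, with a hydrogen on C4, and nothing else changes. The group that varies therefore sits directly on an atom that gains a bond. Two bonds form, C4-C9 and C8-C1. The ring as drawn has five atoms, with a double bond between C4 and N7 and another between C9 and C1.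

The forecaster reasoned that everything would hang on how well the dipole could donate into the alkyne. The hydrogen member should be small and highly reactive, with a high-lying donor orbital. Conjugation with the 4-nitrophenyl ring should stabilize the separated dipole and should draw charge out of the reacting unit. The nitro group should also lower the donor orbital and should weaken the match with the alkyne. The forecaster concluded that the hydrogen member would have the lower barrier by a clear gap.

Energies are given in electronic energy at ωB97M-V/def2-TZVP//B3LYP-D3(BJ)/def2-SVP in the gas phase, unless something else is named, and a barrier is counted from the separated molecules. The blind forecast that the hydrogen member would have the lower barrier does not hold: the barrier in electronic energy above the separated molecules at ωB97M-V/def2-TZVP//B3LYP-D3(BJ)/def2-SVP in the gas phase for the hydrogen member, 4.2 kcal/mol, is higher than that for the 4-nitrophenyl member, 2.7 kcal/mol. In the calculation, the barrier in electronic energy above the separated molecules at ωB97M-V/def2-TZVP//B3LYP-D3(BJ)/def2-SVP in the gas phase of the 4-nitrophenyl member lies 1.5 kcal/mol below that of the hydrogen member. On the size of the difference, the blind forecast of 5.0 kcal/mol for the gap by which the hydrogen member would lie below the other, both barriers taken in electronic energy above the separated molecules at ωB97M-V/def2-TZVP//B3LYP-D3(BJ)/def2-SVP in the gas phase, came out 6.5 kcal/mol too large.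

Now look at the two transition states. The varied group stands on C4. The next bond to look at is C4-C9: C4-C9 at the transition state of the hydrogen member, 2.43 Å, is shorter than that bond at the transition state of the 4-nitrophenyl member, 2.48 Å. Then comes C8-C1: C8-C1 at the transition state of the hydrogen member, 2.52 Å, is longer than that bond at the transition state of the 4-nitrophenyl member, 2.46 Å. Reading each member on its own, C8-C1 at the transition state of the hydrogen member, 2.52 Å, is longer than C4-C9, 2.43 Å, while C4-C9 at the transition state of the 4-nitrophenyl member, 2.48 Å, and C8-C1, 2.46 Å, are about the same.

Lengths are one measure of progress, and bond orders are another. Here, by bond order is meant the Wiberg bond order in the IAO basis, at B3LYP-D3(BJ)/def2-SVP. At the transition state of the hydrogen member, C8-C1 and C4-C9 are about equally far along, and at the transition state of the 4-nitrophenyl member, C8-C1 and C4-C9 are about equally far along. The transition state is early in both members. The two members are about the same in the mean share of their change in bond order that the two forming bonds have made and the synchronicity, all at the transition state.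

Now for where the step ends. The reaction energy in electronic energy between the separate, relaxed molecules of the two sides at ωB97M-V/def2-TZVP//B3LYP-D3(BJ)/def2-SVP in the gas phase for the 4-nitrophenyl member, -101.0 kcal/mol, is lower than that for the hydrogen member, -99.9 kcal/mol.

One comparison of the two barriers remains: the barrier in electronic energy above the separated molecules at B3LYP-D3(BJ)/def2-SVP in the gas phase for the 4-nitrophenyl member, -0.5 kcal/mol, is lower than that for the hydrogen member, 1.9 kcal/mol.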